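`FC(F)(F)[C:2]#[C:3][CH2:1][O:6][S:7]Cc1ccccc1`

The bonds of this step change within a ring of five reacting atoms at the saddle point, C2, C3, C1, O6 and S7, and the reaction as drawn is `FC(F)(F)[C:2]#[C:3][CH2:1][O:6][S:7]Cc1ccccc1>>FC(F)(F)[C:2](=[C:3]=[CH2:1])[S@:7](Cc1ccccc1)=[O:6]`. As drawn, from left to right, this step is a [2,3]-sigmatropic rearrangement of a propargylic sulfenate to an allenyl sulfoxide.

The reactant is an open chain. C2 and C3 are the two carbons of a triple bond, and C2 carries a trifluoromethyl group as its one substituent. C3 is joined by a single bond to C1, a methylene carbon with two hydrogens, and C1 bears O6. O6 is singly bonded to S7, a divalent sulfur whose second single bond goes to the methylene carbon of a benzyl group. As drawn, S7 has no bond to C2 in the reactant, and the oxygen stands between C1 and the sulfur.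

Between the two ends of the step, C2-S7 forms and C1-O6 breaks. C2-C3 drops to a double bond, and C3-C1 rises to a double bond, which gives the allene unit of the product with a terminal methylene at C1. O6-S7 rises to a double bond. C2 now bears the sulfur beside the trifluoromethyl group, and S7 bears the oxygen, C2 and the benzyl group, with its configuration specified in the drawing.

The two barriers told here count from the reactant at its lowest located minimum; in this class one molecule passes through the saddle point; all at B3LYP-D3(BJ)/def2-SVP in the gas phase, the geometries and harmonic frequencies too. Vibrations keep half a quantum each even at absolute zero: the zero-point energy; its change on the way to the saddle point goes into the barrier. For this step the calculation gives 15.2 kcal/mol in electronic energy and 14.3 kcal/mol with zero-point energy: its correction is -0.9 kcal/mol. Counted over 72 of the class's steps, the correction has a median of -1.5 kcal/mol; the middle four fifths reach from -1.8 kcal/mol to -1.3 kcal/mol; the step told here lies over that range. The rule to carry over: electronic barrier less 1.5 kcal/mol gives the barrier with zero-point energy, within 0.3 kcal/mol for at least four in five counted steps. 15.2 kcal/mol less 1.5 kcal/mol leaves 13.7 kcal/mol; computed: 14.3 kcal/mol; the gap, 0.6 kcal/mol, lies outside the margin.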